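The reactant `O=[N+]([O-])c1cccc([CH:9]2[CH:5]=[CH:2][CH2:1][CH:11]=[CH:7]2)c1` joins a nitro-substituted benzene ring to a six-membered carbocycle at C9. C9 bears H9 and this aryl ring, and its ring neighbours are C5 and C7, each a carbon of a double bond. The nitro group stands on the aryl ring at the meta position to the bond from C9. Across the carbocycle lies C1, a methylene carbon that bears H1 and one further hydrogen; its ring neighbours are C2 and C11, the other ends of the two double bonds. The reaction as drawn is `O=[N+]([O-])c1cccc([C@H:9]2[CH:5]=[CH:2][CH2:1][CH:11]=[CH:7]2)c1>>O=[N+]([O-])c1cccc(-[c:9]2[cH:5][cH:2][cH:1][cH:11][cH:7]2)c1.[H][H]`.

What has to happen can be read from the two ends. Of the carbocycle's atoms, C9 and C1 are the two outside the double bonds, and each of them gives up one hydrogen: H9 from C9, H1 from C1. H9-C9 breaks, C1-H1 breaks and H9-H1 forms, so two bonds are lost, one new bond appears, and the departing hydrogens leave as one molecule of dihydrogen. C5, C2, C11 and C7 keep their hydrogens, and C1 keeps its further hydrogen. The carbocycle ends as a benzene ring: C9-C5, C9-C7, C2-C1 and C1-C11, drawn as single bonds in the reactant, gain double-bond character, and C5-C2 and C11-C7, drawn as double bonds, end as bonds of that ring. C9 keeps its bond to the aryl ring, so the product `O=[N+]([O-])c1cccc(-c2ccccc2)c1` has two benzene rings joined by one single bond, with the nitro group at the same position. None of the bonds of the nitro group or of the aryl ring stands among those that change. How high is the barrier to this loss of dihydrogen?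

Energies are electronic, at B3LYP-D3(BJ)/def2-SVP; the barrier is counted from the minimum at the reactant end of the path; each number in a solvent rests on single points at the gas-phase geometries and is set against the gas phase; 0.5 kcal/mol or less counts as about the same. The calculation gives a barrier of 45.4 kcal/mol in the gas phase. In acetonitrile the barrier moves down 0.2 (conductor-like model) and 0.0 (SMD), in toluene down 0.1 and up 0.2, in kcal/mol: all four lie within 0.5 and count as about the same as in the gas phase. Charges are IAO charges. The named atoms are, as drawn, the ring carbons C9, C5, C2, C1, C11 and C7 and the hydrogens H9 and H1; at them H9-C9 and C1-H1 break, H9-H1 forms, and the ring bonds between the carbons change order. At the transition state the named atoms bear 0.34 e less charge, signs aside, than at the reactant end of the path. In every 100 of the 7,221 steps computed alike whose named atoms bear over 0.10 e less charge, signs aside, at the transition state, acetonitrile in the conductor-like model lowers the barrier in 31, raises it in 32 and leaves it about the same in 37: this step belongs to the 37 with about the same barrier; in SMD acetonitrile leaves this step's barrier about the same.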